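`N#CC[CH2:6][C:9](=O)[CH:4]=[N+:2]=[N-:7]`

C6-C4 has to form, and C6-C9 and C4-N2 have to break, in this drawing: `N#CC[CH2:6][C:9](=O)[CH:4]=[N+:2]=[N-:7]>>N#CC[CH2:6][CH:4]=[C:9]=O.[N:2]#[N:7]`. The step drawn here, read from left to right, is a Wolff rearrangement. The reactant `N#CC[CH2:6][C:9](=O)[CH:4]=[N+:2]=[N-:7]` is a diazo ketone. C9 is its carbonyl carbon, bonded to oxygen, C6 and C4. C4 carries one hydrogen and the diazo group, in which N2 bears the formal positive charge and N7 the formal negative charge. C6 is a methylene carbon, and one further methylene links it to the cyano group. C9-C4 rises to a double bond, which makes `N#CC[CH2:6][CH:4]=[C:9]=O` a ketene. There C4 carries C6 and one hydrogen, and C9 carries the oxygen. N2 and N7 leave as dinitrogen, `N#N`, joined by a triple bond. The geometries are those optimised in the gas phase, and a solvent model enters by single-point energies on them; one level serves throughout, B3LYP-D3(BJ)/def2-SVP, and the energies are electronic; each barrier stands above the reactant at its lowest located minimum. For this step a barrier of 44.8 kcal/mol in a conductor-like polarizable continuum model of acetonitrile stands beside one of 45.5 kcal/mol in the SMD (solvation model based on density) continuum model of acetonitrile; that makes a shift of +0.7 kcal/mol. Looking at all 110 counted steps of this class, the shifts centre on a median of +0.6 kcal/mol, with eight of ten inside +0.3 kcal/mol to +0.8 kcal/mol; this step belongs to those counted and lies within that span. If a further step of this class is in question, to get the barrier in the SMD model of acetonitrile, add 0.6 kcal/mol to the one in the conductor-like model of acetonitrile, the margin being 0.3 kcal/mol, the farthest that the span runs from its median; the margin takes up the spread of the shift: how near a continuum model comes to a real solvent is another matter. On the present step 44.8 kcal/mol plus 0.6 kcal/mol comes out at 45.4 kcal/mol, while the SMD model of acetonitrile gives 45.5 kcal/mol; the gap, 0.1 kcal/mol, lies inside the margin; without the 0.6 kcal/mol of the rule the gap is 0.7 kcal/mol. On the same geometries the more reliable ωB97M-V/def2-TZVP puts this step's gas-phase barrier 10.2 kcal/mol lower than B3LYP-D3(BJ)/def2-SVP does.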